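Look at the structures before anything else: `C1CC1[N+:2](=[CH2:5])[O-:1].C/[N:9]=[CH:3]/CC(F)F>>C[N:9]1[CH2:5][N:2](C2CC2)[O:1][C@H:3]1CC(F)F`. On the left stands the nitrone. Its middle nitrogen N2 carries a cyclopropyl ring, and its two ends are the oxygen O1 and the methylene carbon C5. Beside it stands the imine. Its nitrogen N9 carries a methyl group, and its carbon C3 carries a hydrogen and a chain that ends in a difluoromethyl group.

As drawn, from left to right, this step is a 1,3-dipolar cycloaddition of a nitrone to an imine.

What has to change? Two bonds form, C5-N9 and O1-C3. C5-N2 drops to a single bond, and N9-C3 drops to a single bond. The product `C[N:9]1[CH2:5][N:2](C2CC2)[O:1][C@H:3]1CC(F)F` has a ring of five atoms: N9, C5, N2, O1 and C3.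

So how high is the barrier? And which number do you quote when one saddle point can be given several ways?

Unless something else is named, barriers are counted from the separated molecules and given in electronic energy, in the gas phase, at ωB97M-V/def2-TZVP//B3LYP-D3(BJ)/def2-SVP. On that footing, the step has a barrier of 8.5 kcal/mol at ωB97M-V/def2-TZVP//B3LYP-D3(BJ)/def2-SVP in the gas phase, in electronic energy, above the separated molecules.

Now go through the kinds of energy. What does zero-point energy do? You get a barrier of 10.4 kcal/mol at ωB97M-V/def2-TZVP//B3LYP-D3(BJ)/def2-SVP in the gas phase, in electronic energy with zero-point energy, above the separated molecules. And enthalpy? Here you find a barrier of 9.7 kcal/mol at ωB97M-V/def2-TZVP//B3LYP-D3(BJ)/def2-SVP in the gas phase, in enthalpy, above the separated molecules.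

The free energy of activation is the difference in Gibbs free energy between the transition state and the starting molecules, the quantity that enters the rate constant of transition state theory.

For this step, the harmonic treatment yields a barrier of 24.0 kcal/mol at ωB97M-V/def2-TZVP//B3LYP-D3(BJ)/def2-SVP in the gas phase, in free energy (harmonic, 1 atm), above the separated molecules. Treat the low modes differently and you have a barrier of 24.3 kcal/mol at ωB97M-V/def2-TZVP//B3LYP-D3(BJ)/def2-SVP in the gas phase, in free energy (low modes after Grimme, 1 atm), above the separated molecules.

What about the standard state? With harmonic modes, the calculation arrives at a barrier of 22.1 kcal/mol at ωB97M-V/def2-TZVP//B3LYP-D3(BJ)/def2-SVP in the gas phase, in free energy (harmonic, 1 M), above the separated molecules. With the other treatment of low modes, you read a barrier of 22.4 kcal/mol at ωB97M-V/def2-TZVP//B3LYP-D3(BJ)/def2-SVP in the gas phase, in free energy (low modes after Grimme, 1 M), above the separated molecules.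

Next, keep the geometries and change the level of theory. One set of structures, the saddle point and the minima on both sides as optimised at B3LYP-D3(BJ)/def2-SVP, gives a barrier in electronic energy above the separated molecules in the gas phase of 3.6 kcal/mol at B3LYP-D3(BJ)/def2-SVP, 6.8 kcal/mol at M06-2X/6-311+G(d,p), 7.4 kcal/mol at PBE0-D3(BJ)/def2-TZVP, 10.4 kcal/mol at ωB97X-D/def2-TZVP and 8.5 kcal/mol at ωB97M-V/def2-TZVP.

Now put a continuum around the molecules. With toluene, the barrier, counted from the separated molecules, rises by 1.7 kcal/mol on the way from the gas phase into a conductor-like polarizable continuum model of toluene, at B3LYP-D3(BJ)/def2-SVP, in electronic energy, and the barrier, counted from the separated molecules, rises by 1.3 kcal/mol on the way from the gas phase into the SMD (solvation model based on density) continuum model of toluene, at B3LYP-D3(BJ)/def2-SVP, in electronic energy. With acetonitrile, the barrier, counted from the separated molecules, rises by 3.2 kcal/mol on the way from the gas phase into a conductor-like polarizable continuum model of acetonitrile, at B3LYP-D3(BJ)/def2-SVP, in electronic energy, and the barrier, counted from the separated molecules, rises by 2.2 kcal/mol on the way from the gas phase into the SMD (solvation model based on density) continuum model of acetonitrile, at B3LYP-D3(BJ)/def2-SVP, in electronic energy.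

Where does the step lead?

The path has a reaction energy of -11.3 kcal/mol at B3LYP-D3(BJ)/def2-SVP in the gas phase, in electronic energy, between the minima at the two ends of the path.

The step shows a reaction energy of -16.7 kcal/mol at ωB97M-V/def2-TZVP//B3LYP-D3(BJ)/def2-SVP in the gas phase, in electronic energy, between the minima at the two ends of the path.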